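Question: how high is the barrier for the transfer of a hydrogen and a hydroxyl group from `[NH2:1][C:5](=O)[OH:7]` to `[CH2:8]=[C:2]=C(C)C`, and how does the number depend on the level at which it is evaluated?

At the saddle point the reacting atoms form a ring of six: N1, H1, C8, C2, O7 and C5. Around this ring the drawn structures tell what has to happen. The acid `O=[C:5]([OH:7])[NH2:1]` carries H1 on N1 and the hydroxyl oxygen O7 on C5. The allene `CC(C)=[C:2]=[CH2:8]` offers its terminal methylene carbon C8 and its central carbon C2. C8-H1 forms and C2-O7 forms. N1-H1 breaks and C5-O7 breaks. C5-N1 rises to a double bond, and C8-C2 drops to a single bond. What leaves the ring is `N=C=O` on one side and the enol `CC(C)=[C:2]([CH3:8])[OH:7]` on the other, with C8 now a methyl carbon and O7 bonded to C2. The whole step reads `O=[C:5]([OH:7])[NH2:1].CC(C)=[C:2]=[CH2:8]>>O=[C:5]=[NH:1].CC(C)=[C:2]([OH:7])[CH3:8]`.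

The saddle point and the minima on both sides were optimised at B3LYP-D3(BJ)/def2-SVP; the other levels are single points on those geometries. What does the climb to this ring cost, and what does each of the other levels make of it? A convention comes before any energy: what follows is electronic energy at B3LYP-D3(BJ)/def2-SVP in the gas phase wherever nothing else is named, with each barrier counted from the separated molecules.

For the barrier, on the geometries optimised at B3LYP-D3(BJ)/def2-SVP, the saddle point's and those of the minima on both sides, the barrier in electronic energy above the separated molecules in the gas phase comes to 47.5 kcal/mol at B3LYP-D3(BJ)/def2-SVP, 56.1 kcal/mol at M06-2X/def2-TZVP and 54.6 kcal/mol at ωB97M-V/def2-TZVP.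

What does the step give back once the products have separated? The geometry's own level yields a reaction energy of -6.7 kcal/mol in electronic energy between the separate, relaxed molecules of the two sides at B3LYP-D3(BJ)/def2-SVP in the gas phase. The single points yield a reaction energy of -5.3 kcal/mol in electronic energy between the separate, relaxed molecules of the two sides at M06-2X/def2-TZVP//B3LYP-D3(BJ)/def2-SVP in the gas phase, and then a reaction energy of -5.3 kcal/mol in electronic energy between the separate, relaxed molecules of the two sides at ωB97M-V/def2-TZVP//B3LYP-D3(BJ)/def2-SVP in the gas phase.

There remain the shifts of the barrier against the geometry's own level, taken in the same order. Going from B3LYP-D3(BJ)/def2-SVP to M06-2X/def2-TZVP//B3LYP-D3(BJ)/def2-SVP, in electronic energy in the gas phase, raises the barrier, counted from the separated molecules, by 8.5 kcal/mol. Going from B3LYP-D3(BJ)/def2-SVP to ωB97M-V/def2-TZVP//B3LYP-D3(BJ)/def2-SVP, in electronic energy in the gas phase, raises the barrier, counted from the separated molecules, by 7.1 kcal/mol.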